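`CS/[CH:4]=[CH:1]/[CH:5]=[CH2:8].c1coc([CH:6]=[O:9])n1>>CS[C@@H:4]1[CH:1]=[CH:5][CH2:8][O:9][C@@H:6]1c1ncco1`

`C/[CH:4]=[CH:1]/[CH:5]=[CH2:8].c1coc([CH:6]=[O:9])n1>>C[C@H:4]1[CH:1]=[CH:5][CH2:8][O:9][C@H:6]1c1ncco1`

The two reactions shown share their class: either one, taken from left to right as drawn, is a hetero-Diels-Alder reaction of a diene with a heterodienophile.

The same aldehyde stands on the left-hand side of both reactions: its carbon C6, double-bonded to O9, is attached to an oxazole ring. Its partner on that side is in each case a chain of four carbons in the sequence C4, C1, C5, C8, with double bonds at C4-C1 and C5-C8 and a methylene end at C8. The right-hand side of each reaction is a single molecule, with a six-membered ring of C4, C1, C5, C8, O9 and C6, and the oxazole ring attached to C6. Two bonds form, C4-C6 and C8-O9. C1-C5 rises to a double bond, and C4-C1, C5-C8 and C6-O9 each drops to a single bond. No connection between atoms is gone. The one group that is changed stands on C4: a methylthio group, attached through sulfur, in the methylthio member, and a methyl group, attached through carbon, in the methyl member. On the left-hand side, C4 is the chain end opposite the methylene end. On the right-hand side, it is a ring atom bonded to C6. On both sides, the group sits directly on an atom whose bonds change.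

A difference of 1.0 kcal/mol or less is too close to call; above that, the lower reaction energy is the more negative or less positive one; structures are not part of the comparison: reactants and products are those optimised at B3LYP-D3(BJ)/def2-SVP for both levels; for both members the reaction energy is taken between the separate, relaxed molecules of the two sides, right-hand side less left-hand side; gas phase and electronic energy are common to the four reaction energies.

At B3LYP/def2-SVP the reaction energy of the methylthio member is -12.9 kcal/mol and that of the methyl member -14.4 kcal/mol, so that the methyl member lies 1.5 kcal/mol lower.

Taken at B3LYP-D3(BJ)/def2-SVP, the reaction energy is -23.1 kcal/mol in the methylthio member's case and -23.0 kcal/mol in the methyl member's: too close to call, the difference being 0.1 kcal/mol.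

Run the methyl member's reaction forwards and the methylthio member's backwards, on paper: the energy of that exchange is the methyl member's reaction energy less the methylthio member's.

Between B3LYP/def2-SVP and B3LYP-D3(BJ)/def2-SVP the shifts in reaction energy are -10.2 kcal/mol for the methylthio member, -8.6 kcal/mol for the methyl member: the difference goes from -1.5 kcal/mol to +0.1 kcal/mol, a change of 1.6 kcal/mol.

For this class the count runs over 1,499 pairs, which draw on 1,358 reactions: the median shift of a reaction energy is 6.8 kcal/mol in size, the median change of a difference 0.4 kcal/mol; eight in ten differences change by 1.3 kcal/mol or less; of 1,148 pairs with a lower member at B3LYP/def2-SVP, that member is still the lower at B3LYP-D3(BJ)/def2-SVP in 1,013, the other one in 6, and the call is too close in 129; this pair is one of the pairs counted for the class.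

If a pair is a new one of this class, the difference at B3LYP-D3(BJ)/def2-SVP can be put equal to the one at B3LYP/def2-SVP, a rule that is off by 1.3 kcal/mol or less eight times out of ten; the ranking is kept in 1,013 of 1,148 ranked pairs; a difference changes by 0.4 kcal/mol in the median, a reaction energy on its own shifts by 6.8 kcal/mol: at least twice as much; agreement between the two settings is counted; the accuracy of either level is a separate matter.

This pair: a change of 1.6 kcal/mol in the difference, outside the 1.3 kcal/mol that covers eight pairs in ten; and a ranking is possible at B3LYP/def2-SVP (the methyl member lower) but not at B3LYP-D3(BJ)/def2-SVP.

How often such an estimate holds was counted on some computed cases of the class; for further cases it may hold less often.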